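Question: which bonds, named by their atom labels, have to be made and broken in `C/[N:3]=[N+:1](\C)[N-:4]c1ccc(F)cc1.Cl[C:7]#[CH:2]>>C[N:3]1[N:1](C)[N:4](c2ccc(F)cc2)[C:7](Cl)=[CH:2]1`?

The step drawn here, read from left to right, is a 1,3-dipolar cycloaddition of an azimine to an alkyne.

The bonds to make are N3-C2 and N4-C7, two new links from the end nitrogens of the azimine to the two carbons of the alkyne. No atom leaves a partner, so no bond is broken outright. N3-N1 drops to a single bond, and C2-C7 goes from the triple bond of the alkyne to a double bond in the product.

The left-hand molecule is an open chain of three nitrogens, read as N3, N1, N4. N3 carries a methyl group and is double-bonded to N1. N1 carries the second methyl group and a formal positive charge. N4 carries a formal negative charge and a phenyl ring with fluorine para to N4. The alkyne partner has two carbons: C7 bears chlorine and C2 bears hydrogen.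

The right-hand molecule is a single neutral species, a ring of five atoms, read round as N3, N1, N4, C7, C2, with three nitrogens and two carbons. Its formal charges are gone. The carbon with chlorine is bonded to the nitrogen with the aryl group, and the carbon with hydrogen is bonded to a nitrogen with a methyl group.

By reaction energy is meant the difference between the separate, relaxed molecules of the two sides; all energies are electronic energies in the gas phase; both levels are run on one set of geometries, from B3LYP-D3(BJ)/def2-SVP.

This step's reaction energy reads -58.8 kcal/mol at B3LYP-D3(BJ)/def2-SVP and -51.2 kcal/mol at B3LYP-D3(BJ)/def2-TZVP; that is a shift of +7.6 kcal/mol.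

Among the 413 steps counted for this class, the shift has its median at +9.5 kcal/mol; +7.8 kcal/mol to +11.4 kcal/mol holds eight of ten; this step is among those counted and lies under that span.

As to a further step of the class, the estimate of the reaction energy at B3LYP-D3(BJ)/def2-TZVP is the value at B3LYP-D3(BJ)/def2-SVP plus 9.5 kcal/mol, allowing 1.9 kcal/mol, as far as that span reaches from the median; such a margin covers the move from one level to the other and says nothing of the error left at the second.

Worked on this step, -58.8 kcal/mol plus 9.5 kcal/mol makes -49.3 kcal/mol; at B3LYP-D3(BJ)/def2-TZVP the calculation gives -51.2 kcal/mol; the two values lie 1.9 kcal/mol apart, inside the margin; a step beyond the span's end nearer the median can still lie inside the margin, which is the span's longer side.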